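The task is to follow `CC(C)[C:8]1=[C:9](Cl)[C@H:1]2CC[C@@H:4]1[C:2]2=[O:7]>>CC(C)[C:8]1=[CH:4]CC[CH:1]=[C:9]1Cl.[C-:2]#[O+:7]` along its path, and to say where the transition state lies and how the bonds to C2 change.

The reactant is a bicyclic ketone. C1 and C4 are its two bridgeheads, and each of them bears one hydrogen. The carbonyl carbon C2 is a bridge of one atom: it is bonded to both bridgeheads and carries O7 by a double bond. A second bridge is the two-carbon stretch of C9 and C8, drawn with a double bond. C9 carries the chlorine and is bonded to C1. C8 carries the isopropyl group and is bonded to C4. The third bridge is a pair of methylene groups running from one bridgehead to the other. On the product side stands a six-membered ring that keeps the chlorine and the isopropyl group, beside carbon monoxide as a separate molecule.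

Reading the two sides against each other gives the list of changes. C1-C2 breaks and C4-C2 breaks. C1-C9 rises to a double bond, C8-C4 rises to a double bond, and C9-C8 drops to a single bond. C2-O7 is drawn double on the left and triple on the right.

As drawn, from left to right, this step is a cheletropic loss of carbon monoxide from a cyclic ketone to a diene.

For the progress of these bonds, by bond order is meant the Wiberg bond order in the IAO basis. Three things are open. Where in the stretch of changing bonds does the transition state lie? Do the two breaking bonds change together or one after the other? And how high is the barrier?

For the energies on the way, barriers are counted from the minimum at the reactant end of the path; unless something else is named they are given in electronic energy, in the gas phase, at B3LYP-D3(BJ)/def2-SVP.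

Take the transition state to begin with: the transition state comes at 49% of the stretch of the path in which the bonds change. Judged by how far the bond changes have come, the transition state is central. In the molecule at that point, the two bonds from C2 to the bridgeheads are the ones to look at, along with the energy. At 49% of the stretch of the path in which the bonds change the electronic energy at B3LYP-D3(BJ)/def2-SVP in the gas phase is 35.1 kcal/mol above the minimum at the reactant end of the path, with C1-C2 at 2.10 Å (bond order 0.39), C4-C2 at 2.10 Å (0.40).

For the step as a whole, the calculation gives a barrier of 35.1 kcal/mol in electronic energy above the minimum at the reactant end of the path at B3LYP-D3(BJ)/def2-SVP in the gas phase. Right beside it stands a barrier of 39.2 kcal/mol in electronic energy above the minimum at the reactant end of the path at ωB97M-V/def2-TZVP//B3LYP-D3(BJ)/def2-SVP in the gas phase.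

Now the question on the two breaking bonds. Along the path C1-C2 and C4-C2 change together. For each of the two bonds taken alone, C1-C2 reaches half of its change at 44% of the stretch of the path in which the bonds change, and C4-C2 reaches half of its change at 44% of that stretch. At the transition state, C1-C2 and C4-C2 are about equally far along.

Beyond the saddle point, the eye stays on the same pair of bonds and on what remains of them. At 99% of the stretch of the path in which the bonds change the electronic energy at B3LYP-D3(BJ)/def2-SVP in the gas phase is 19.4 kcal/mol above the minimum at the reactant end of the path, with C1-C2 at 2.65 Å (bond order 0.05), C4-C2 at 2.65 Å (0.05). The point at 99% of that stretch is not the path's end: its energy stands 10.4 kcal/mol above the minimum at the product end of the path. The step has a reaction energy in electronic energy between the minima at the two ends of the path at B3LYP-D3(BJ)/def2-SVP in the gas phase that comes to 9.0 kcal/mol.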